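`COC[C:6](c1ccco1)=[O+:3][BH-:7](C)C`

H7-C6 has to be made and B7-H7 has to be broken, and those are the two bonds a chemist marks on the drawing. Here is the step: `COC[C:6](c1ccco1)=[O+:3][BH-:7](C)C>>COC[C@@H:6](c1ccco1)[O:3][B:7](C)C`. The step drawn here, read from left to right, is a hydride shift from boron to carbon in the Lewis adduct of a borane and a carbonyl compound.

Read the left side as you would any structure on a whiteboard. C6 carries a furan ring and a methoxymethyl group, and it is double-bonded to O3. O3 bears the formal plus charge and is joined to B7. B7 bears the formal minus charge and has four bonds: to two methyl groups, to O3 and to H7. On the right side the former H7 is bonded to C6, and C6 is a stereocentre, drawn with one defined configuration. C6-O3 drops to a single bond. B7 has three bonds there, to the two methyl groups and to O3, and both formal charges are gone. The furan ring and the methoxymethyl group are drawn alike on both sides. So the one atom that changes partner is H7, which goes from B7 to C6.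

The drawing tells us which atoms to watch. The height of the hill and the place of its top along the way have to come from the calculation.

For the numbers that come next, what follows is electronic energy at B3LYP-D3(BJ)/def2-SVP in the gas phase wherever nothing else is named, with each barrier counted from the minimum at the reactant end of the path. For the bonds, by bond order is meant the Wiberg bond order in the IAO basis.

Start with H7, B7 and C6. 1% into the stretch of the path in which the bonds change, the electronic energy at B3LYP-D3(BJ)/def2-SVP in the gas phase stands at 9.7 kcal/mol above the minimum at the reactant end of the path; H7-C6 is 2.15 Å long (bond order 0.04), B7-H7 is 1.24 Å long (0.88).

How high is the barrier on the way from B7 to C6? The calculation gives a 10.4 kcal/mol barrier in electronic energy above the minimum at the reactant end of the path at B3LYP-D3(BJ)/def2-SVP in the gas phase. Beside it stands a 9.8 kcal/mol barrier in electronic energy above the minimum at the reactant end of the path at ωB97M-V/def2-TZVP//B3LYP-D3(BJ)/def2-SVP in the gas phase.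

Where does the transition state lie? The transition state comes at 21% of the stretch of the path in which the bonds change. And how far have the bond changes come there? Judged by how far the bond changes have come at the transition state, 15% on average (under 40% early, over 60% late), the transition state is early; the per cent of the stretch says where it lies on the way, which is another measure. The path has a single stage.

Back to the two bonds on the drawing, H7-C6 and B7-H7. 50% into the stretch of the path in which the bonds change, the electronic energy at B3LYP-D3(BJ)/def2-SVP in the gas phase stands at 3.6 kcal/mol above the minimum at the reactant end of the path; H7-C6 is 1.40 Å long (bond order 0.47), B7-H7 is 1.44 Å long (0.38). The point at 50% of that stretch is not the path's end: its energy stands 42.8 kcal/mol above the minimum at the product end of the path. The step comes out at a -39.2 kcal/mol reaction energy in electronic energy between the minima at the two ends of the path at B3LYP-D3(BJ)/def2-SVP in the gas phase.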